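Take nothing on trust, and begin with what the drawing settles: `C[C:2](C)=[CH:5][C:6](C)(C)C.[O:7]=[CH2:8]>>C[C:2](C)([CH:5]1[O:7][CH2:8]1)[C:6](C)(C)C`. C2 carries two methyl groups and is double-bonded to C5. C5 carries one hydrogen and the tert-butyl group, whose central carbon is C6. The second molecule, `[CH2:8]=[O:7]`, has C8 double-bonded to O7. In the product, C5, O7 and C8 make up a three-membered ring, and C6 stands on C2.

Which bonds have to change? Three new bonds are needed: C2-C6 forms, C5-C8 forms, C5-O7 forms. C6-C5 breaks. C2-C5 drops to a single bond, and C8-O7 drops to a single bond.

The saddle point of this step and the minima on both sides were optimised at B3LYP-D3(BJ)/def2-SVP in the gas phase; every other level here is a single point on those geometries. What has to be known, then, is how far the barrier for this one saddle point differs from level to level, and how high it stands at each. Every barrier needs its terms, and here energies are given in electronic energy at B3LYP-D3(BJ)/def2-SVP in the gas phase, unless something else is named, and a barrier is counted from the separated molecules.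

What does the dispersion term contribute? At B3LYP-D3(BJ)/def2-SVP, in electronic energy, the D3(BJ) dispersion term lowers the barrier, counted from the separated molecules, by 7.0 kcal/mol. And what does the change to a new functional and basis set do, with the geometries kept? In electronic energy in the gas phase, the change from B3LYP-D3(BJ)/def2-SVP to ωB97M-V/def2-TZVP//B3LYP-D3(BJ)/def2-SVP moves the barrier, counted from the separated molecules, by 0.2 kcal/mol, which counts as about the same.

How high, then, is the barrier at each of the three levels? With the saddle point and the minima on both sides kept as optimised at B3LYP-D3(BJ)/def2-SVP, the barrier in electronic energy above the separated molecules in the gas phase comes to 68.8 kcal/mol at B3LYP-D3(BJ)/def2-SVP, 75.8 kcal/mol at B3LYP/def2-SVP and 69.0 kcal/mol at ωB97M-V/def2-TZVP.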